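`CC(=O)O[C:3]1=[C:8](C)[CH2:5][O:6][C:4](=O)[CH2:2]1>>CC(=O)O[C:3]([C:8](C)=[CH2:5])=[CH2:2].O=[C:4]=[O:6]`

`C[Si](C)(C)[C:3]1=[C:8](C)[CH2:5][O:6][C:4](=O)[CH2:2]1>>C[Si](C)(C)[C:3]([C:8](C)=[CH2:5])=[CH2:2].O=[C:4]=[O:6]`

One class holds both reactions shown: taken from left to right as drawn, either one is a retro-hetero-Diels-Alder loss of carbon dioxide from a 3,6-dihydro-2-pyranone to a diene.

The single change between the two structures is the group on C3: the acetoxy member carries an acetoxy group there, bound through its oxygen, and the trimethylsilyl member carries a trimethylsilyl group, bound through its silicon. On the left-hand side of each reaction stands one molecule, a six-membered ring of C2, C3, C8, C5, O6 and C4, with a double bond between C3 and C8 and a carbonyl group on C4. On the right-hand side stand two molecules: an open-chain diene and carbon dioxide. The diene holds C2 and C5 as its methylene ends, with C3 and C8 between them; carbon dioxide holds C4 and O6. The bond changes are the same in both reactions. C2-C4 breaks and C5-O6 breaks. C2-C3 rises to a double bond, and C8-C5 rises to a double bond. C3-C8 drops to a single bond. O6-C4 rises to a double bond. The changed group stands on C3 on each side: on the left on a ring carbon of the double bond, on the right on an inner carbon of the diene. C3 is one of the atoms whose bonds change, and it stands next to C2 and C8.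

The same structures, optimised at B3LYP-D3(BJ)/def2-SVP, are used for both kinds of energy, and the harmonic frequencies come from that level; only the kind of energy changes; level and medium stay B3LYP-D3(BJ)/def2-SVP and the gas phase; a difference of 1.0 kcal/mol or less is too close to call; above that, the lower reaction energy is the more negative or less positive one; both reaction energies are defined alike: the difference between the separate, relaxed molecules of the two sides, with the left-hand side subtracted; the conditions behind a free energy are an ideal gas at 1 atm for each molecule, and 298.15 K; one molecule ends as two in both reactions: translation and rotation are gained at the cost of vibration, a gain of entropy that the free energy counts and the electronic energy does not.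

The acetoxy member has a reaction energy of 4.3 kcal/mol in electronic energy, the trimethylsilyl member one of 5.4 kcal/mol; the difference comes to 1.1 kcal/mol, and the lower value belongs to the acetoxy member.

The reaction energies in free energy are -9.9 kcal/mol (the acetoxy member) and -9.6 kcal/mol (the trimethylsilyl member); the two differ by 0.3 kcal/mol: too close to call.

The difference, the trimethylsilyl member's reaction energy less the acetoxy member's, is itself a reaction energy: that of a formal exchange, the trimethylsilyl member's reaction run forwards and the acetoxy member's run backwards.

From electronic energy to free energy, -14.2 kcal/mol is the shift of the acetoxy member's reaction energy and -15.0 kcal/mol that of the trimethylsilyl member's; with its sign, the difference is +1.1 kcal/mol before and +0.3 kcal/mol after the change, 0.8 kcal/mol apart.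

From 247 reactions of this class 300 pairs were formed and counted: 0.5 kcal/mol is the median size of a difference's change, 14.4 kcal/mol that of a reaction energy's shift; in eight pairs out of ten the change is 1.2 kcal/mol or less; ranking is possible in electronic energy for 215 pairs: in free energy the ranking comes out the same in 176, opposite in 1, too close to call in 38; that count includes this pair.

If a further pair from the class is to be judged, estimate the difference in free energy by the one in electronic energy; eight times out of ten the two lie within 1.2 kcal/mol; the ranking is kept in 176 of 215 ranked pairs; one reaction energy alone shifts by 14.4 kcal/mol in the median, at least double the 0.5 kcal/mol of a difference; what is measured is the change of the kind of energy, not the error of the harmonic treatment.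

Held against that rule, this pair's difference changes by 0.8 kcal/mol, within the rule's 1.2 kcal/mol; in electronic energy the lower reaction energy belongs to the acetoxy member; in free energy the call is too close.

How often such an estimate holds was counted on some computed cases of the class; for further cases it may hold less often.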